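`COC(=O)[c:10]1[n:9][n:6][cH:4][n:1][n:11]1.c1ccc([C:8]#[CH:7])nc1`

Which bonds have to be made between C10, C7, C4 and C8, and which have to be broken? You can read that off the reaction as drawn: `COC(=O)[c:10]1[n:9][n:6][cH:4][n:1][n:11]1.c1ccc([C:8]#[CH:7])nc1>>COC(=O)[C@:10]12[N:9]=[N:6][C@H:4]([N:1]=[N:11]1)[C:8](c1ccccn1)=[CH:7]2`. As drawn, from left to right, this step is a Diels-Alder reaction of an azine with an alkyne. The azine is a tetrazine, a six-membered ring that runs C10, N9, N6, C4, N1, N11, and you see its two carbons, C10 and C4, separated by a pair of nitrogens on each side. What sits on those two carbons? C10 bears the methyl ester group, and C4 bears a hydrogen. The alkyne is an ethynylpyridine: its terminal carbon C7 bears a hydrogen, and C8 bears the pyridine ring, attached through the ring carbon next to the pyridine nitrogen. Now pair up the atoms: C10-C7 forms, and C4-C8 forms. What breaks? No pair of bonded atoms comes apart, and the remaining changes are changes of bond order. C7-C8, a triple bond in the alkyne, is a double bond in the product. In the azine ring, C10-N9, C10-N11, N1-C4 and N6-C4 each drop to a single bond, while N9-N6 and N11-N1 each rise to a double bond. What is new in the product? It is a bicyclic cage with C10 and C4 as bridgeheads, joined by three two-atom bridges. On geometries from B3LYP-D3(BJ)/def2-SVP throughout: electronic energies in the gas phase, with barriers from the separated molecules. At M06-2X/def2-TZVP this step's barrier is 13.9 kcal/mol, at ωB97M-V/def2-TZVP 13.2 kcal/mol: a move by -0.7 kcal/mol. In its class the 182 steps computed alike have a median move of -0.2 kcal/mol; eight of ten are found in the span from -0.7 kcal/mol to +0.2 kcal/mol: this step lies at the lower edge of that span. In the median the class hardly moves, by -0.2 kcal/mol: what matters is the allowance; the barrier at ωB97M-V/def2-TZVP of a next step computed alike is estimated by its barrier at M06-2X/def2-TZVP with the class's median added, give or take 0.5 kcal/mol: no fewer than eight of ten counted steps lay within the allowance. Taken as it is, this step's barrier at M06-2X/def2-TZVP misses the one at ωB97M-V/def2-TZVP by 0.7 kcal/mol; the sum with the median is 13.7 kcal/mol, 0.5 kcal/mol the distance left: within the allowance. This step is itself among the 182 steps counted.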